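`C[C:1](C)=[S+:4][O-:2].C[C:7]#[CH:8]>>C[C:1]1(C)[S:4][O:2][C:7](C)=[CH:8]1`

`C[C:1](C)=[S+:4][O-:2].C[Si](C)(C)[C:7]#[CH:8]>>C[Si](C)(C)[C:7]1=[CH:8][C:1](C)(C)[S:4][O:2]1`

Taken from left to right as drawn, the one reaction is a 1,3-dipolar cycloaddition of a sulfine (a thiocarbonyl oxide) to an alkyne and so is the other.

The methyl member and the trimethylsilyl member share one partner on the left-hand side: the sulfine, in which C1 carries two methyl groups and stands double-bonded to S4, and S4, with a formal positive charge, carries O2, with a formal negative charge. The second partner on the left-hand side of each is a terminal alkyne, with a triple bond C7-C8 and a hydrogen on C8. The right-hand side of each member is one neutral molecule, a five-membered ring running C1, S4, O2, C7, C8 and back to C1. Two bonds are new there: C1-C8 and O2-C7. C1-S4 drops to a single bond, and C8-C7 is a double bond on the right-hand side, in place of the triple bond. Both formal charges are gone from S4 and O2. The one group that is changed stands on C7: a methyl group in the methyl member, a trimethylsilyl group, bonded through its silicon atom, in the trimethylsilyl member. On the left-hand side this group sits on an alkyne carbon whose bonds change; on the right-hand side it sits on the same atom, C7, now bonded to O2 and double-bonded to C8 in the ring.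

Right-hand side less left-hand side, taken between the separate, relaxed molecules of the two sides: that is either member's reaction energy; the structures of reactants and products were optimised once, at B3LYP-D3(BJ)/def2-SVP, and their harmonic frequencies come from that level too; the reaction energies compared come from the single level B3LYP-D3(BJ)/def2-SVP, for the gas phase; lower means further towards the negative; at 1.0 kcal/mol or less apart, two reaction energies are too close to call; free energy is meant at 298.15 K, with each molecule as an ideal gas at 1 atm; a product that is one molecule has less free motion than the two reactants had, and only the free energy counts that loss of entropy. Taken in electronic energy, the reaction energy is -59.7 kcal/mol in the methyl member's case and -53.7 kcal/mol in the trimethylsilyl member's, so that the methyl member lies 6.0 kcal/mol lower. In free energy, -43.2 kcal/mol is computed as the reaction energy of the methyl member, -37.6 kcal/mol as that of the trimethylsilyl member: the methyl member is lower in reaction energy by 5.6 kcal/mol. The difference, the trimethylsilyl member's reaction energy less the methyl member's, is itself a reaction energy: that of a formal exchange, the trimethylsilyl member's reaction run forwards and the methyl member's run backwards. From electronic energy to free energy, +16.5 kcal/mol is the shift of the methyl member's reaction energy and +16.1 kcal/mol that of the trimethylsilyl member's; that takes the difference from +6.0 kcal/mol to +5.6 kcal/mol: a change of 0.4 kcal/mol. In this class, where 566 pairs of 461 reactions are counted, the median shift of a reaction energy is 17.2 kcal/mol in size, the median change of a difference 0.6 kcal/mol; eight in ten differences change by 1.0 kcal/mol or less; 435 pairs can be ranked in electronic energy, and in free energy the ranking is unchanged in 403, reversed in none and lost, as too close, in 32; this pair was itself counted. Looking ahead to the next pair of this class, the difference in free energy can be put equal to the one in electronic energy, a rule that is off by 1.0 kcal/mol or less eight times out of ten; of the 435 ranked pairs the ranking survives in 403; the 0.6 kcal/mol of a difference compares with 17.2 kcal/mol for a reaction energy on its own: at least double; the accuracy of the harmonic treatment is not what these counts test. This pair's own difference changes by 0.4 kcal/mol between the two settings, within the rule's 1.0 kcal/mol; and the methyl member keeps the lower reaction energy from electronic energy to free energy.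

How often such an estimate holds was counted on some computed cases of the class; for further cases it may hold less often.

The def2-SVP basis is too small for the bonds of oxidised sulfur. The electronic reaction energies are better taken from ωB97M-V/def2-TZVP, which on the same geometries gives -48.9 kcal/mol for the methyl member and -41.0 kcal/mol for the trimethylsilyl member.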